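Start at the reactant end of the path, before any bond has started to change. The step as drawn: `C[Se@@:8](=[O:5])[C@H:1]1C(=O)CCC[CH2:3]1>>C[Se:8][OH:5].O=C1CCC[CH:3]=[CH:1]1`. As drawn, from left to right, this step is a selenoxide syn elimination.

One molecule goes in, `C[Se@@:8](=[O:5])[C@@H:1]1[CH2:3]CCCC1=O`, and two come out, `C[Se:8][OH:5]` and `O=C1[CH:1]=[CH:3]CCC1`. Take the reactant atom by atom, since the labels are what I will want later. Selenium, Se8, carries three things: a methyl group, the oxygen O5 drawn with a double bond, and the ring carbon C1. The ring has six carbons. C1 holds one hydrogen, and its two ring neighbours are the ketone carbon on one side and C3 on the other. So the selenium group stands directly next to the carbonyl, on the carbon alpha to it. C3 is a methylene carbon, and one of its two hydrogens is named H3. Between the ketone carbon and C3 lie three more methylene carbons, none of them touched by the step. The drawing also fixes a configuration at Se8 and at C1.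

Now the changes, bond by bond. H3 leaves C3: H3-C3 breaks. The same hydrogen goes to the selenium oxygen: H3-O5 forms, a new bond. C1-Se8 breaks, so selenium departs from the ring, taking its methyl group and O5 with it. That makes two bonds broken and one new. Then the two drawn order changes: C3-C1 rises to a double bond, and Se8-O5 drops to a single bond. All five changes belong to the same step, and at the saddle point the reacting atoms C1, C3, H3, O5 and Se8 form a ring of five atoms.

Product side, for the record. Selenium holds the methyl group and O5, and O5 holds the former H3, which gives a hydroxyl group on selenium. The ring keeps its six carbons and its ketone group, and the double bond between C1 and C3 now stands right next to the ketone carbon. C1 and C3 each carry one hydrogen.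

Counted from the minimum at the reactant end of the path, the energies are electronic, at B3LYP-D3(BJ)/def2-SVP in the gas phase; how far a bond has come is measured by the share made of its change in Wiberg bond order from end to end of the path. The step has a barrier of 12.1 kcal/mol and a reaction energy of -13.2 kcal/mol. At the saddle point H3-O5 measures 1.35 Å (bond order 0.35), H3-C3 measures 1.27 Å (bond order 0.53) and C1-Se8 measures 2.55 Å (bond order 0.38). The 35 steps of its class, computed alike, have a median of 46% for how far the three forming and breaking bonds have come at the saddle point, and eight of ten lie between 44% and 48%; here it is 44% on the mean: this step lies at the lower edge of that span, within a point of its end. Up to a reaction energy of -6.7 kcal/mol, their median, these steps make up the more downhill half, with saddle points at a median of 46%; the other half at 47%: within a point of each other: in this class the two halves do not part; this step is of the more downhill half. The 116 classes computed alike, cut in three by their median reaction energies: in the most downhill third (-107.7 kcal/mol to -31.9 kcal/mol) the classes' saddle points lie at a median of 27%, in the middle third at 40%, in the third at the uphill end (-6.0 kcal/mol to +37.8 kcal/mol) at 51%; this step's class, at -6.7 kcal/mol, is of the middle third; for related steps textbooks know this direction, the more downhill the earlier the saddle point, as the Hammond postulate. A next step of this step's class has 2 points to allow for around the class's median: eight of ten or more of its steps keep within that. With the geometries unchanged, a better level, ωB97M-V/def2-TZVP, gives this step a barrier of 20.6 kcal/mol.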